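`C[BH-:3](C)[N+:5](C(F)(F)F)=[C:7](C)C`

The bond to be made, H3-C7, and the bond to be broken, B3-H3, both stand in the reaction as drawn: `C[BH-:3](C)[N+:5](C(F)(F)F)=[C:7](C)C>>C[B:3](C)[N:5](C(F)(F)F)[CH:7](C)C`. As drawn, from left to right, this step is a hydride shift from boron to carbon in the Lewis adduct of a borane and an imine. The step starts from the Lewis adduct of the borane and the imine, and the B-N bond stays; the saddle point and the path are computed here for that adduct alone, in the gas phase. In the reactant, `C[BH-:3](C)[N+:5](=[C:7](C)C)C(F)(F)F`, B3 is a four-coordinate boron with a formal negative charge, and its four neighbours are two methyl carbons, H3 and N5. N5 carries the formal positive charge and has three neighbours: B3, the carbon of a trifluoromethyl group, and C7, to which it is drawn with a double bond. C7 bears two methyl groups and lies two bonds from B3 along the chain through N5. H3 passes from B3 to C7, and C7-N5 drops to a single bond. The product, `C[B:3](C)[N:5]([CH:7](C)C)C(F)(F)F`, bears a formal charge at none of its atoms: B3 has three neighbours, two methyl carbons and N5, and C7 is a saturated carbon with the former H3 and two methyl groups, an isopropyl group on N5. The geometries come from B3LYP-D3(BJ)/def2-SVP; the barriers, electronic energies in the gas phase, count from the reactant at its lowest located minimum. -1.1 kcal/mol: by so much this step's barrier moves from M06-2X/def2-TZVP, 16.6 kcal/mol, to ωB97M-V/def2-TZVP, 15.5 kcal/mol. In its class the 108 steps computed alike have a median move of -0.5 kcal/mol; the middle eight tenths reach from -0.9 kcal/mol to +0.3 kcal/mol: this step lies under the lower end of that span. In the median the class hardly moves, by -0.5 kcal/mol: what matters is the allowance; for a next step of this class computed alike, add the class's median to its barrier at M06-2X/def2-TZVP and allow 0.8 kcal/mol either way for the barrier at ωB97M-V/def2-TZVP: in the class itself that held for eight of ten or more of the steps. With no median added, this step's two barriers, 16.6 kcal/mol and 15.5 kcal/mol, are 1.1 kcal/mol apart; the class's median added gives a sum of 16.1 kcal/mol, 0.6 kcal/mol away: within the allowance; the allowance is the greater distance from the median to an end of the span, so a step past the end nearer the median may still lie within it. This step belongs to the 108 steps counted.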